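The ring of atoms in which the bonds change has six members at the saddle point of the step `COC[C@@H:9]([CH3:3])[O:8][C:1](SC)=[S:2]>>COC[CH:9]=[CH2:3].CS[C:1](=[O:8])[SH:2]`: H3, S2, C1, O8, C9 and C3, taken in that order around the ring. As drawn, from left to right, this step is a Chugaev elimination.

The reactant is a xanthate ester, a dithiocarbonate in which O8 links the thiocarbonyl carbon C1 to the secondary carbon C9. C1 carries three groups as drawn: the doubly bonded sulfur S2, the oxygen O8 and a methylthio group. C9 carries one hydrogen, O8, the methyl carbon C3 and a methoxymethyl group, and it is a stereocentre as drawn. The oxygen of the methoxymethyl group is separated from C9 by one methylene carbon. C3 bears three hydrogens, and one of them is H3.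

Reading across the arrow, the hydrogen H3 passes from carbon to sulfur: H3-S2 forms and H3-C3 breaks. C9-O8 breaks as well, and this cuts the link between the two parts of the reactant. C3-C9 rises to a double bond. O8-C1 also rises to a double bond, and C1-S2 drops to a single bond. Two bonds therefore break and one forms, while three others change their order.

One product is allyl methyl ether. In it, C3 is a terminal methylene carbon that keeps its other two hydrogens and is doubly bonded to C9. C9 keeps its own hydrogen and the methoxymethyl group, and it is a stereocentre no longer. The other product is a dithiocarbonate. Its carbonyl carbon C1 bears the carbonyl oxygen O8, the thiol sulfur S2 with H3 attached, and the methylthio group carried over from the reactant. The step thus turns one molecule into two.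

Energies are electronic, at B3LYP-D3(BJ)/def2-SVP in the gas phase, counted from the minimum at the reactant end of the path; how far a bond has come means the share made of its change in Wiberg bond order between the path's two ends. The barrier comes to 38.5 kcal/mol, the reaction energy to +11.1 kcal/mol. The saddle point in numbers: H3-S2 1.81 Å (bond order 0.32), H3-C3 1.24 Å (bond order 0.59) and C9-O8 2.11 Å (bond order 0.27). On the mean the three forming and breaking bonds have come 47% of their way at the saddle point; the 110 steps of its class computed alike show a median of 46%, eight of ten between 41% and 50%: this step lies inside that span. Halved at the median of their reaction energies, +5.0 kcal/mol, these steps show a median of 44% at the saddle points of the less uphill half and of 47% in the other half: in this class the bonds have come less far at the saddle points of the less uphill steps; this step is of the more uphill half. Beside two other classes computed alike, from the most downhill on, each with its median reaction energy and the median of how far the bonds have come at its saddle points: a 1,3-dipolar cycloaddition of a nitrone to an alkyne, 229 steps: -43.2 kcal/mol, 31%; a 1,3-dipolar cycloaddition of a nitrile sulfide to a carbonyl group, 56 steps: -23.5 kcal/mol, 32%; this step's class, 110 steps: +5.0 kcal/mol, 46%. Eight of ten or more of the steps of this step's class keep within 5 points of its median; allow for as much on a next step of the class; less far the less uphill that next step is. At the more reliable ωB97M-V/def2-TZVP the median reaction energy for the 1,3-dipolar cycloaddition of a nitrile sulfide to a carbonyl group would be about -36 kcal/mol in place of -23.5 kcal/mol.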